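In `Cl[C:12]1=[CH:1][CH2:10][CH2:6][CH:7]=[CH:2]1.O=C1OC(=O)[CH:3]=[CH:9]1>>Cl[c:12]1[cH:1][cH:10][cH:6][cH:7][cH:2]1.O=C1OC(=O)[CH2:3][CH2:9]1`, the bonds to be made are H10-C9 and H6-C3, and the bonds to be broken are H10-C10 and C6-H6. The step drawn here, read from left to right, is a transfer of two hydrogens from a dihydroarene to an alkene, drawn as one step.

What gives up the hydrogens? The molecule `Cl[C:12]1=[CH:1][CH2:10][CH2:6][CH:7]=[CH:2]1` is a six-membered carbon ring with a chlorine on C12. Going round the ring, C12 is double-bonded to C1, C1 is bonded to C10, C10 to C6 and C6 to C7; C7 is double-bonded to C2, and C2 is bonded to C12. The two drawn double bonds are therefore conjugated. C10 and C6 are the two saturated ring carbons, and they are neighbours. Each bears two hydrogens: H10 is one of the pair on C10, H6 one of the pair on C6. The chlorine is on neither of these carbons.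

What takes them up? The molecule `O=C1[CH:9]=[CH:3]C(=O)O1` is maleic anhydride, a five-membered ring of four carbons and one oxygen. C3 and C9 are joined by the ring's one carbon-carbon double bond. Each bears one hydrogen and is bonded to a carbonyl carbon, and the two carbonyl carbons are linked through the ring oxygen.

Which other bonds change? C9-C3 drops to a single bond. In the six-membered ring, C10-C6, C10-C1, C6-C7 and C2-C12, all drawn single, gain double-bond character, while C12-C1 and C7-C2, drawn double, become bonds of a benzene ring.

What is new in the products? In `Cl[c:12]1[cH:1][cH:10][cH:6][cH:7][cH:2]1`, chlorobenzene, it is that benzene ring, with one hydrogen left on C10 and one on C6. In `O=C1[CH2:9][CH2:3]C(=O)O1`, succinic anhydride, C3 now bears the former H6 and C9 bears the former H10, so each of these carbons has two hydrogens.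

The geometries come from B3LYP-D3(BJ)/def2-SVP; the barriers, electronic energies in the gas phase, count from the separated molecules. From B3LYP-D3(BJ)/def2-SVP to ωB97M-V/def2-TZVP this step's barrier goes from 18.3 kcal/mol to 29.9 kcal/mol: by +11.6 kcal/mol. That move has a median of +11.4 kcal/mol in its class (33 steps computed alike) and runs from +10.8 kcal/mol to +11.9 kcal/mol in eight of ten: this step lies inside that span. What to allow for on a next step of this class computed alike: 0.6 kcal/mol around the barrier at B3LYP-D3(BJ)/def2-SVP with the class's median added, as in eight of ten or more of these steps. On this step itself 18.3 kcal/mol with the median added gives 29.7 kcal/mol, 0.2 kcal/mol from the 29.9 kcal/mol at ωB97M-V/def2-TZVP: within that allowance; without the median added the miss is 11.6 kcal/mol; this step is one of the 33 steps counted.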